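A: How far does the barrier of this sulfine step differ from one level of theory to another?

B: Begin with the drawing: `CC(=O)/[C:4](C)=[S+:9]/[O-:3].FC[C:7]#[CH:1]>>CC(=O)[C@@:4]1(C)[S:9][O:3][CH:1]=[C:7]1CF`. On the left, C4 carries a methyl group and an acetyl group and is double-bonded to S9, and S9 in turn carries O3. S9 has a formal positive charge, O3 a formal negative one. In the alkyne, C1 is the end that bears a hydrogen, and C7 bears the fluoromethyl group. Two bonds form, C4-C7 and O3-C1, C4-S9 drops to a single bond, and C1-C7 drops from a triple to a double bond. The product has a five-membered ring made of C4, S9, O3, C1 and C7.

The step drawn here, read from left to right, is a 1,3-dipolar cycloaddition of a sulfine (a thiocarbonyl oxide) to an alkyne. This sulfine has two forms, and this step starts from the one with the larger group on carbon across from the oxygen; its barrier and reaction energy count from that form alone.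

The saddle point and the minima on both sides were optimised at B3LYP-D3(BJ)/def2-SVP, and every other level here is a single point on those geometries. How high is the barrier at the geometry's own level? What happens to the reaction energy? And how far does each other level stand from that reference?

What follows is electronic energy at B3LYP-D3(BJ)/def2-SVP in the gas phase, with each barrier counted from the separated molecules, wherever nothing else is named. The step has a barrier that comes to 13.3 kcal/mol in electronic energy above the separated molecules at B3LYP-D3(BJ)/def2-SVP in the gas phase. Its two ends are separated by a reaction energy of -61.6 kcal/mol in electronic energy between the separate, relaxed molecules of the two sides at B3LYP-D3(BJ)/def2-SVP in the gas phase.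

Take the levels one functional at a time. The first single point keeps the same functional on another basis set. It yields a barrier that comes to 12.7 kcal/mol in electronic energy above the separated molecules at B3LYP-D3(BJ)/6-31G(d)//B3LYP-D3(BJ)/def2-SVP in the gas phase. Alongside that stands a reaction energy of -60.2 kcal/mol in electronic energy between the separate, relaxed molecules of the two sides at B3LYP-D3(BJ)/6-31G(d)//B3LYP-D3(BJ)/def2-SVP in the gas phase. In terms of the reference, with B3LYP-D3(BJ)/def2-SVP as the reference, B3LYP-D3(BJ)/6-31G(d)//B3LYP-D3(BJ)/def2-SVP moves the barrier, counted from the separated molecules, by no more than 0.6 kcal/mol, in electronic energy in the gas phase: the two values count as about the same.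

Now comes a second functional, on two basis sets. The calculation first places the step at a barrier that comes to 15.7 kcal/mol in electronic energy above the separated molecules at M06-2X/6-31G(d)//B3LYP-D3(BJ)/def2-SVP in the gas phase. The two ends then differ by a reaction energy of -66.3 kcal/mol in electronic energy between the separate, relaxed molecules of the two sides at M06-2X/6-31G(d)//B3LYP-D3(BJ)/def2-SVP in the gas phase. With B3LYP-D3(BJ)/def2-SVP as the reference, M06-2X/6-31G(d)//B3LYP-D3(BJ)/def2-SVP gives a barrier, counted from the separated molecules, that is 2.4 kcal/mol higher, in electronic energy in the gas phase. On the second basis set, the step has a barrier that comes to 17.9 kcal/mol in electronic energy above the separated molecules at M06-2X/6-311+G(d,p)//B3LYP-D3(BJ)/def2-SVP in the gas phase. With it comes a reaction energy of -60.5 kcal/mol in electronic energy between the separate, relaxed molecules of the two sides at M06-2X/6-311+G(d,p)//B3LYP-D3(BJ)/def2-SVP in the gas phase. With B3LYP-D3(BJ)/def2-SVP as the reference, M06-2X/6-311+G(d,p)//B3LYP-D3(BJ)/def2-SVP gives a barrier, counted from the separated molecules, that is 4.6 kcal/mol higher, in electronic energy in the gas phase.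

Two further functionals remain, both on one basis set. The first of them brings a barrier that comes to 23.5 kcal/mol in electronic energy above the separated molecules at ωB97M-V/def2-TZVP//B3LYP-D3(BJ)/def2-SVP in the gas phase. For the whole step it yields a reaction energy of -50.7 kcal/mol in electronic energy between the separate, relaxed molecules of the two sides at ωB97M-V/def2-TZVP//B3LYP-D3(BJ)/def2-SVP in the gas phase. With B3LYP-D3(BJ)/def2-SVP as the reference, ωB97M-V/def2-TZVP//B3LYP-D3(BJ)/def2-SVP gives a barrier, counted from the separated molecules, that is 10.2 kcal/mol higher, in electronic energy in the gas phase. The second brings a barrier that comes to 26.4 kcal/mol in electronic energy above the separated molecules at ωB97X-D/def2-TZVP//B3LYP-D3(BJ)/def2-SVP in the gas phase. Its figure for the whole step is a reaction energy of -48.1 kcal/mol in electronic energy between the separate, relaxed molecules of the two sides at ωB97X-D/def2-TZVP//B3LYP-D3(BJ)/def2-SVP in the gas phase. With B3LYP-D3(BJ)/def2-SVP as the reference, ωB97X-D/def2-TZVP//B3LYP-D3(BJ)/def2-SVP gives a barrier, counted from the separated molecules, that is 13.1 kcal/mol higher, in electronic energy in the gas phase.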